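In `CCO[C:1]1=[C:3](C)[C@H:7]2CC[C@@H:8]1[C:5]2=[O:9]>>CCO[C:1]1=[CH:8]CC[CH:7]=[C:3]1C.[C-:5]#[O+:9]` an ethoxy group sits on C1 and a methyl group on C3, and these two carbons share the one carbon-carbon double bond of the reactant; C1 stands next to the reacting bridgehead C8, and C3 next to the reacting bridgehead C7. The step drawn here, read from left to right, is a cheletropic loss of carbon monoxide from a cyclic ketone to a diene.

The reactant is a bicyclic ketone. C7 and C8 are its two bridgeheads, and each carries one hydrogen. Three bridges link them: the single carbon C5, which is the carbonyl carbon with O9 on it; the two alkene carbons C3 and C1; and a chain of two methylene groups. A six-membered ring runs through C7, C3, C1, C8 and the two methylene carbons, and C5 spans it from C7 to C8, closing two five-membered rings. C5 bears no hydrogen and no other substituent: its bonds go to C7, to C8 and to O9. C7 and C8 are drawn with fixed stereochemistry. The methylene groups take no part in the bond changes as drawn.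

Two bonds break, C7-C5 and C8-C5, and these are the two ring bonds of the carbonyl carbon, so C5 and O9 leave as one unit, carbon monoxide. C5-O9, a double bond in the ketone, is drawn as a triple bond there, with a formal negative charge on C5 and a formal positive charge on O9. In the six-membered ring that remains, C7-C3 rises to a double bond, C1-C8 rises to a double bond and C3-C1 drops to a single bond. C7 and C8 are now alkene carbons bearing one hydrogen each, with no stereocentre left, while the ethoxy group stays on C1 and the methyl group on C3.

Barriers from the reactant at its lowest located minimum, in electronic energy, in the gas phase, on geometries optimised at B3LYP-D3(BJ)/def2-SVP. This step's barrier reads 35.0 kcal/mol at B3LYP/def2-SVP and 34.1 kcal/mol at B3LYP-D3(BJ)/def2-SVP, a move by -0.9 kcal/mol. That move has a median of -1.1 kcal/mol in its class (378 steps computed alike) and runs from -1.8 kcal/mol to -0.6 kcal/mol in eight of ten: this step lies inside that span. The barrier at B3LYP/def2-SVP with the class's median added came within 0.7 kcal/mol of the barrier at B3LYP-D3(BJ)/def2-SVP in eight of ten or more of these steps: allow for as much on a next step of the class. Held against this step: the sum, 33.9 kcal/mol, lies 0.2 kcal/mol from the barrier at B3LYP-D3(BJ)/def2-SVP, 34.1 kcal/mol: inside the allowance.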